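The ring of six reacting atoms at the saddle point is where I start, and it belongs to this step: `[CH2:8]=[CH:6][CH:7]=[CH2:1].CC[C:2](C=O)=[CH2:3]>>CC[C@:2]1(C=O)[CH2:1][CH:7]=[CH:6][CH2:8][CH2:3]1`. I walk round that ring: C1, C7, C6, C8, C3, C2. The step drawn here, read from left to right, is a Diels-Alder reaction.

Now I read the drawing. Two molecules stand on the left and one on the right. C8-C3 forms. C1-C2 forms as well, and that closes the product's ring. I count six carbons in that ring as drawn. C6-C7 rises to a double bond. C8-C6 drops to a single bond. C7-C1 drops to a single bond. C3-C2 drops to a single bond. C2 carries an ethyl group and a formyl group, and both stay on it in the product. The shape at the saddle point is exo, with the formyl group as the reference group, and s-cis.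

Next I fix the geometry. The saddle point and the minima on both sides were optimised at B3LYP-D3(BJ)/def2-SVP. Every other level here is a single point on those geometries: M06-2X/6-311+G(d,p), then M06-2X/def2-TZVP. Two questions are open. What does going to each of those levels do to the barrier? And how high does the barrier stand at each level?

Unless something else is named, an energy here is an electronic energy at B3LYP-D3(BJ)/def2-SVP in the gas phase and a barrier is counted from the separated molecules.

I take the shifts now, in the order I just named. In the calculation, going from B3LYP-D3(BJ)/def2-SVP to M06-2X/6-311+G(d,p)//B3LYP-D3(BJ)/def2-SVP, in electronic energy in the gas phase, raises the barrier, counted from the separated molecules, by 4.3 kcal/mol. For the remaining level, going from B3LYP-D3(BJ)/def2-SVP to M06-2X/def2-TZVP//B3LYP-D3(BJ)/def2-SVP, in electronic energy in the gas phase, raises the barrier, counted from the separated molecules, by 6.1 kcal/mol.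

Now I go to the barriers themselves, in the same order, beginning at the level of the geometry. Keeping the structures of the saddle point and of the minima on both sides as B3LYP-D3(BJ)/def2-SVP gave them, the barrier in electronic energy above the separated molecules in the gas phase is 12.8 kcal/mol at B3LYP-D3(BJ)/def2-SVP, 17.1 kcal/mol at M06-2X/6-311+G(d,p) and 18.9 kcal/mol at M06-2X/def2-TZVP.

One more question remains. How do the two sides of the step compare at each level? The calculation gives a reaction energy of -41.2 kcal/mol between the separate, relaxed molecules of the two sides, in electronic energy at B3LYP-D3(BJ)/def2-SVP in the gas phase. Next stands a reaction energy of -43.0 kcal/mol between the separate, relaxed molecules of the two sides, in electronic energy at M06-2X/6-311+G(d,p)//B3LYP-D3(BJ)/def2-SVP in the gas phase. Last comes a reaction energy of -40.8 kcal/mol between the separate, relaxed molecules of the two sides, in electronic energy at M06-2X/def2-TZVP//B3LYP-D3(BJ)/def2-SVP in the gas phase.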